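Which groups sit on the reacting atoms? The step as drawn is `[N-:2]=[N+:5]=[O:4].C=CC(=O)OC[CH:3]=[CH2:1]>>C=CC(=O)OC[C@H:3]1[O:4][N:5]=[N:2][CH2:1]1`. C1 carries only hydrogens. C3 carries one hydrogen and a methylene group, and that methylene leads through an oxygen to the ester group, which has a carbon-carbon double bond of its own. In nitrous oxide, N2 is the terminal nitrogen, N5 the central nitrogen and O4 the oxygen end.

Which bonds change? O4-C3 forms and N2-C1 forms. C3-C1 drops to a single bond, and O4-N5 drops to a single bond. The product holds a five-membered ring. As drawn, from left to right, this step is a 1,3-dipolar cycloaddition of nitrous oxide to an alkene.

What could be foreseen from these structures? The forecaster reasoned that nitrous oxide would be a poor dipole. It should have to bend from its linear shape to reach the transition state, and its oxygen end should be only weakly nucleophilic. The forecaster thought that the ester group would give the alkene no activation, insulated as it should be by the methylene and the oxygen. All of this should push the barrier up. The forecaster reasoned that trading two pi bonds for two new sigma bonds would release energy, but that the weak new oxygen-nitrogen single bond and the nitrogen-nitrogen double bond in the ring would temper the gain. It expected an exothermic reaction of moderate size.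

How high is the climb in the calculation? From here on, energies are given in electronic energy at ωB97M-V/def2-TZVP//B3LYP-D3(BJ)/def2-SVP in the gas phase and a barrier is counted from the separated molecules, unless something else is named. The step has a 27.7 kcal/mol barrier at ωB97M-V/def2-TZVP//B3LYP-D3(BJ)/def2-SVP in the gas phase, in electronic energy, above the separated molecules. The blind forecast of 28.0 kcal/mol for the barrier in electronic energy above the separated molecules at ωB97M-V/def2-TZVP//B3LYP-D3(BJ)/def2-SVP in the gas phase proved 0.3 kcal/mol too high, which counts as a hit.

Which kind of energy does that number stand for? It is the bare electronic energy, and other kinds can be quoted for the same saddle point. With zero-point energy the step has a 29.2 kcal/mol barrier at ωB97M-V/def2-TZVP//B3LYP-D3(BJ)/def2-SVP in the gas phase, in electronic energy with zero-point energy, above the separated molecules. Enthalpy comes next, with a 28.2 kcal/mol barrier at ωB97M-V/def2-TZVP//B3LYP-D3(BJ)/def2-SVP in the gas phase, in enthalpy, above the separated molecules.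

The free energy of activation is the free-energy difference between the transition state and the starting point, the quantity that enters the rate constant. Here the step has a 40.4 kcal/mol barrier at ωB97M-V/def2-TZVP//B3LYP-D3(BJ)/def2-SVP in the gas phase, in free energy (harmonic, 1 atm), above the separated molecules. The treatment of the low modes gives a 40.7 kcal/mol barrier at ωB97M-V/def2-TZVP//B3LYP-D3(BJ)/def2-SVP in the gas phase, in free energy (low modes after Grimme, 1 atm), above the separated molecules. The molar standard state gives a 38.5 kcal/mol barrier at ωB97M-V/def2-TZVP//B3LYP-D3(BJ)/def2-SVP in the gas phase, in free energy (harmonic, 1 M), above the separated molecules. With both choices made, the step has a 38.8 kcal/mol barrier at ωB97M-V/def2-TZVP//B3LYP-D3(BJ)/def2-SVP in the gas phase, in free energy (low modes after Grimme, 1 M), above the separated molecules.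

From where is the count taken? The two partners also form a complex at the reactant end of the path, and that minimum is a starting point of its own. From it the step has a 29.7 kcal/mol barrier at ωB97M-V/def2-TZVP//B3LYP-D3(BJ)/def2-SVP in the gas phase, in electronic energy, above the complex of the two partners. The same zero, in free energy, gives a 34.3 kcal/mol barrier at ωB97M-V/def2-TZVP//B3LYP-D3(BJ)/def2-SVP in the gas phase, in free energy (harmonic, 1 M), above the complex of the two partners.

Where does the step lead? The path carries a reaction energy of -11.0 kcal/mol at ωB97M-V/def2-TZVP//B3LYP-D3(BJ)/def2-SVP in the gas phase, in electronic energy, between the minima at the two ends of the path. The same path carries a reaction energy of -6.5 kcal/mol at B3LYP-D3(BJ)/def2-SVP in the gas phase, in electronic energy, between the minima at the two ends of the path. The two sides show a reaction energy of -12.9 kcal/mol at ωB97M-V/def2-TZVP//B3LYP-D3(BJ)/def2-SVP in the gas phase, in electronic energy, between the separate, relaxed molecules of the two sides. The blind forecast of -17.0 kcal/mol for the reaction energy in electronic energy between the separate, relaxed molecules of the two sides at ωB97M-V/def2-TZVP//B3LYP-D3(BJ)/def2-SVP in the gas phase proved 4.1 kcal/mol too low.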